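How high is the barrier in this step, and what does its transition state look like, when all I have are the structures?

It helps to begin with what the forecaster could see and what it could not. It could see the structures, the bonds that change, the level and the medium. It could see no number of the calculation.

Here is the step as drawn: `C[C:7](=[O:3])[C:8](c1ccco1)=[C:4]=[O:1].CO[C:9]#[CH:10]>>CO[c:9]1[o:3][c:7](C)[c:8](-c2ccco2)[c:4](=[O:1])[cH:10]1`.

As drawn, from left to right, this step is a [4+2] cycloaddition of an alpha-oxoketene with an alkyne to a 4H-pyran-4-one.

Partner A is `C[C:7](=[O:3])[C:8](=[C:4]=[O:1])c1ccco1`, which bears O1, O3, C4, C7 and C8, and partner B is `[CH:10]#[C:9]OC`, which bears C9 and C10.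

Now read the drawing atom by atom. In partner A, C7 carries a methyl group and the ketone oxygen O3, C8 carries the furyl group, and C4 is the central ketene carbon, bonded to O1. In partner B, C9 carries the methoxy group and C10 is the terminal carbon with its hydrogen. Two bonds form, O3-C9 and C4-C10. The drawn product holds a six-membered ring. O1 stays outside that ring as a carbonyl oxygen. In the drawing, C7-C8 rises to a double bond, while O3-C7 and C8-C4 each drop to a single bond and C9-C10 drops from a triple to a double bond.

What could one reason from this alone? The forecaster reasoned that C4 should be the most electrophilic site of partner A. It reasoned that C10 should be the nucleophilic end of partner B because the ether oxygen should push electron density onto the carbon remote from it. The forecaster expected C4-C10 to be well advanced at the transition state. The forecaster expected O3-C9 to be long and only loosely formed, since that contact should develop mainly after charge had built up. It guessed a length for each of the two bonds from this reasoning. The forecaster judged that an electron-rich alkyne and a good acceptor ketene should give a strongly exothermic step. It guessed a barrier above the complex of the two partners from these same features. The forecaster concluded that a strongly exothermic step with one bond barely started should have an early transition state.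

Now to the calculation, one item at a time, starting with the geometry of the saddle point. The optimised structure has a C4-C10 distance of 2.11 Å at the transition state. The forecast of 2.15 Å for C4-C10 is 0.04 Å longer than the calculated value and counts as a hit. For the other new bond, the computed structure has an O3-C9 distance of 2.62 Å. The forecast of 2.75 Å for O3-C9 is 0.13 Å longer than the calculated value and counts as a hit. For comparison, take an O3-C9 distance of 1.34 Å at the product end of the path and a C4-C10 distance of 1.45 Å.

Now the energy. Unless something else is named, an energy here is an electronic energy at M06-2X/def2-TZVP on geometries from B3LYP-D3(BJ)/def2-SVP in the gas phase, and a barrier is counted from the complex of the two partners. Two pairings of frontier orbitals are open to the partners. The gap from the HOMO of partner A to the LUMO of partner B at B3LYP-D3(BJ)/def2-SVP, 7.7 eV, is larger than the gap from the HOMO of partner B to the LUMO of partner A at B3LYP-D3(BJ)/def2-SVP, 4.9 eV. Next comes the cost of reaching the saddle-point shape. The electronic distortion energy of partner A at B3LYP-D3(BJ)/def2-SVP in the gas phase, 17.9 kcal/mol, is larger than that of partner B, 5.3 kcal/mol. The 17.9 kcal/mol of electronic energy to distort partner A, the 5.3 kcal/mol of electronic energy to distort partner B and the electronic interaction energy of -18.1 kcal/mol between them add up to the barrier of 5.1 kcal/mol in electronic energy above the separated molecules at B3LYP-D3(BJ)/def2-SVP in the gas phase.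

That brings us to the climb your question asked about, a barrier in electronic energy above the complex of the two partners at M06-2X/def2-TZVP//B3LYP-D3(BJ)/def2-SVP in the gas phase that comes to 17.6 kcal/mol. The blind forecast of 12.0 kcal/mol for the barrier in electronic energy above the complex of the two partners at M06-2X/def2-TZVP//B3LYP-D3(BJ)/def2-SVP in the gas phase lies 5.6 kcal/mol under the calculated value. The path as a whole comes to a reaction energy of -64.7 kcal/mol in electronic energy between the minima at the two ends of the path at M06-2X/def2-TZVP//B3LYP-D3(BJ)/def2-SVP in the gas phase.

Last, how far have the bonds come at the saddle point? By bond order is meant the Wiberg bond order in the IAO basis, by charge the IAO charge, at B3LYP-D3(BJ)/def2-SVP. The new bonds stand at a bond order of 0.03 for O3-C9 at the transition state and a bond order of 0.31 for C4-C10. In partner B, the calculation has a bond order of 2.40 for C9-C10. In partner A, it has a bond order of 1.12 for C7-C8, a bond order of 1.40 for C8-C4 and a bond order of 1.69 for O3-C7. O3-C9 has covered 3% of the way to its product bond order, and C4-C10 has covered 27% of the way to its product bond order. The two forming bonds have made 15% of their change in bond order on average. The two new bonds show a synchronicity of 0.17 at the transition state. Along the path the bonds change in one stage. The blind forecast that the transition state would be early holds: the transition state is early.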